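A: The forecaster thought at once of a migration when it saw `C/[C:1](=[N:8]/[CH:9]=[CH:5]/O)[C:4](N)=O` beside `C[C-:1]=[N+:8]=[CH:9][CH:5](O)[C:4](N)=O`. The amide carbon C4 leaves the imine carbon C1 and ends up on C5, the carbon that bears the hydroxyl group.

B: Let me read the labels to be sure. In `C/[C:1](=[N:8]/[CH:9]=[CH:5]/O)[C:4](N)=O>>C[C-:1]=[N+:8]=[CH:9][CH:5](O)[C:4](N)=O` the chain runs from C1 through N8 and C9 to C5. C4-C1 breaks and C4-C5 forms. With C4 that makes five reacting atoms in a ring.

A: Yes. The forecaster pictured C4 bridging the chain between C1 and C5. It reasoned that C4 would have to stretch away from C1 before it could reach C5.

B: And what did it make of the product?

A: As drawn, the product carries a formal negative charge on C1 and a formal positive charge on N8, while C5 has become a saturated carbon. The forecaster reasoned that the methyl group would do nothing to steady the negative carbon. It thought that the gas phase would give no help to separated charges either. The product should therefore lie high above the reactant, and the transition state was expected to look like the product.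

B: What did that mean for the two bonds?

A: The forecaster expected the new bond to be fairly short already at the saddle point and the old bond to be considerably stretched. The breaking bond should be the longer of the two.

B: And the barrier?

A: The forecaster argued that the carbonyl of the amide could take up electron density from the breaking bond, so that the shift would stay possible. It still expected the bridging geometry and the unfavourable product to make the climb very costly.

B: Then geometry before energy. Where does each bond start or end?

A: The calculation gives C4-C1 measuring 1.53 Å at the reactant end of the path, and the finished new bond appears as C4-C5 measuring 1.54 Å at the product end of the path.

B: And at the saddle point itself?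

A: There the calculation puts C4-C5 measuring 1.77 Å at the transition state. On that length, the forecast of 2.02 Å for C4-C5 is 0.25 Å longer than the calculated value.

B: Now the departing bond.

A: The calculation gives C4-C1 measuring 2.01 Å. For this one, the forecast of 2.12 Å for C4-C1 is 0.11 Å longer than the calculated value and counts as a hit.

B: How far have the bonds come electronically? State the convention.

A: Here by bond order is meant the Wiberg bond order in the IAO basis, by charge the IAO charge, at B3LYP-D3(BJ)/def2-SVP. On that scale, C4-C5 has made 72% of its change in bond order at the transition state, and C4-C1 has made 56% of its change in bond order.

B: And the pair as a whole?

A: In the calculation, the two forming and breaking bonds have made 64% of their change in bond order on average. On the position of the saddle point, the blind forecast that the transition state would be late holds: the saddle point is late.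

B: Does the path pause anywhere between the two ends?

A: By the calculation, the path runs in one stage.

B: Then the energies. Which convention?

A: For everything that comes now, the level is ωB97M-V/def2-TZVP//B3LYP-D3(BJ)/def2-SVP in the gas phase and the energies are given in electronic energy, unless something else is named; a barrier is counted from the minimum at the reactant end of the path. The calculation finds a reaction energy in electronic energy between the minima at the two ends of the path at ωB97M-V/def2-TZVP//B3LYP-D3(BJ)/def2-SVP in the gas phase that comes to 27.2 kcal/mol.

B: How high is the climb at the other functionals, on the same structures?

A: One of them gives a 55.7 kcal/mol barrier in electronic energy above the minimum at the reactant end of the path at B3LYP-D3(BJ)/def2-SVP in the gas phase. Another gives a 58.4 kcal/mol barrier in electronic energy above the minimum at the reactant end of the path at M06-2X/def2-TZVP//B3LYP-D3(BJ)/def2-SVP in the gas phase.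

B: And the one that the forecaster was asked about?

A: There the calculation gives a 57.1 kcal/mol barrier in electronic energy above the minimum at the reactant end of the path at ωB97M-V/def2-TZVP//B3LYP-D3(BJ)/def2-SVP in the gas phase. On the barrier, the blind forecast of 48.0 kcal/mol for the barrier in electronic energy above the minimum at the reactant end of the path at ωB97M-V/def2-TZVP//B3LYP-D3(BJ)/def2-SVP in the gas phase lies 9.1 kcal/mol under the calculated value.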